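Question: for the step `O=[C:3]1[CH2:6][C:2](c2cccc(Cl)c2)=[C:4](C(F)(F)F)[CH2:8][O:5]1>>O=[C:3]=[O:5].FC(F)(F)[C:4]([C:2](c1cccc(Cl)c1)=[CH2:6])=[CH2:8]`, what barrier does each level of theory give on one set of optimised structures?

Answer: two bonds have to break, C6-C3 and C8-O5. No pair of atoms that stands apart in the reactant is joined in the products. The reactant is a six-membered ring of C3, C6, C2, C4, C8 and O5; C2 carries the chlorophenyl group, C4 carries the trifluoromethyl group, and C3 carries the carbonyl oxygen. Once both bonds are broken, C3 leaves the ring with O5 and the carbonyl oxygen as carbon dioxide, and C6, C2, C4 and C8 remain as a chain of four carbons. C2-C4 drops to a single bond. C6-C2 rises to a double bond, C4-C8 rises to a double bond, and O5-C3 rises to a double bond. As drawn, from left to right, this step is a retro-hetero-Diels-Alder loss of carbon dioxide from a 3,6-dihydro-2-pyranone to a diene.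

How high does the saddle point between these two sides lie, and how far apart in energy are the two sides themselves? By how much does each number change when the structures stay as they are and the level of theory is replaced?

The saddle point and the minima on both sides were optimised at B3LYP-D3(BJ)/def2-SVP, and each further level here is a single point on those structures. Barriers are counted from the reactant at its lowest located minimum; unless something else is named they are given in electronic energy, in the gas phase, at B3LYP-D3(BJ)/def2-SVP. The level of the geometry itself yields a barrier of 38.4 kcal/mol in electronic energy above the reactant at its lowest located minimum at B3LYP-D3(BJ)/def2-SVP in the gas phase. The step from end to end comes to a 2.9 kcal/mol reaction energy in electronic energy between the separate, relaxed molecules of the two sides at B3LYP-D3(BJ)/def2-SVP in the gas phase.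

The next level is the same functional and basis set with the dispersion term removed. It brings a barrier of 40.0 kcal/mol in electronic energy above the reactant at its lowest located minimum at B3LYP/def2-SVP//B3LYP-D3(BJ)/def2-SVP in the gas phase. The step from end to end stands at a -1.4 kcal/mol reaction energy in electronic energy between the separate, relaxed molecules of the two sides at B3LYP/def2-SVP//B3LYP-D3(BJ)/def2-SVP in the gas phase. At B3LYP-D3(BJ)/def2-SVP, in electronic energy, the D3(BJ) dispersion term lowers the barrier, counted from the reactant at its lowest located minimum, by 1.5 kcal/mol.

Now the basis set changes along with the functional. The first of these levels brings a barrier of 45.9 kcal/mol in electronic energy above the reactant at its lowest located minimum at M06-2X/def2-TZVP//B3LYP-D3(BJ)/def2-SVP in the gas phase. Its counterpart for the whole step is a 0.5 kcal/mol reaction energy in electronic energy between the separate, relaxed molecules of the two sides at M06-2X/def2-TZVP//B3LYP-D3(BJ)/def2-SVP in the gas phase. In electronic energy in the gas phase, the change from B3LYP-D3(BJ)/def2-SVP to M06-2X/def2-TZVP//B3LYP-D3(BJ)/def2-SVP raises the barrier, counted from the reactant at its lowest located minimum, by 7.5 kcal/mol.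

A further functional on that basis set comes next, with a barrier of 44.3 kcal/mol in electronic energy above the reactant at its lowest located minimum at ωB97M-V/def2-TZVP//B3LYP-D3(BJ)/def2-SVP in the gas phase. For the whole step there is a 1.0 kcal/mol reaction energy in electronic energy between the separate, relaxed molecules of the two sides at ωB97M-V/def2-TZVP//B3LYP-D3(BJ)/def2-SVP in the gas phase. In electronic energy in the gas phase, the change from B3LYP-D3(BJ)/def2-SVP to ωB97M-V/def2-TZVP//B3LYP-D3(BJ)/def2-SVP raises the barrier, counted from the reactant at its lowest located minimum, by 5.9 kcal/mol.

The last level returns to the basis set of the geometry and carries another functional. Its result is a barrier of 46.4 kcal/mol in electronic energy above the reactant at its lowest located minimum at ωB97X-D/def2-SVP//B3LYP-D3(BJ)/def2-SVP in the gas phase. The whole step stands at a 6.0 kcal/mol reaction energy in electronic energy between the separate, relaxed molecules of the two sides at ωB97X-D/def2-SVP//B3LYP-D3(BJ)/def2-SVP in the gas phase. In electronic energy in the gas phase, the change from B3LYP-D3(BJ)/def2-SVP to ωB97X-D/def2-SVP//B3LYP-D3(BJ)/def2-SVP raises the barrier, counted from the reactant at its lowest located minimum, by 8.0 kcal/mol.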